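The trifluoromethyl member: `c1ccc([N+:6](=[CH2:1])[O-:5])cc1.FC(F)(F)[CH:9]=[CH2:3]>>FC(F)(F)[C@@H:9]1[O:5][N:6](c2ccccc2)[CH2:1][CH2:3]1`

The formyl member: `c1ccc([N+:6](=[CH2:1])[O-:5])cc1.O=C[CH:9]=[CH2:3]>>O=C[C@@H:9]1[O:5][N:6](c2ccccc2)[CH2:1][CH2:3]1`

Taken from left to right as drawn, the one reaction is a 1,3-dipolar cycloaddition of a nitrone to an alkene and so is the other.

Both reactions start from one and the same nitrone on the left-hand side: C1 is a methylene end double-bonded to N6, N6 also carries a phenyl ring and O5, and the formal charges are plus on N6 and minus on O5. Beside it stands an alkene, with C3 as its methylene end double-bonded to C9. The right-hand side of each reaction is one neutral molecule with a saturated ring of five atoms, running O5, N6, C1, C3, C9 and back to O5.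

New on the right-hand side are the bonds C1-C3 and O5-C9, which close the ring. C1-N6 drops to a single bond and C3-C9 drops to a single bond, so the two double bonds of the left-hand side are gone. The formal charges on N6 and O5 are gone as well.

Now the one group that differs. In the trifluoromethyl member C9 carries a trifluoromethyl group, in the formyl member a formyl group. On the left-hand side the group sits directly on C9, an alkene carbon and an atom whose bonds change. On the right-hand side it is still on C9, now a ring carbon bonded to O5 and C3. The group's own atoms take part in none of the bond changes.

A difference of 1.0 kcal/mol or less is too close to call; above that, the lower reaction energy is the more negative or less positive one; right-hand side less left-hand side, taken between the separate, relaxed molecules of the two sides: that is either member's reaction energy; structures are not part of the comparison: reactants and products are those optimised at B3LYP-D3(BJ)/def2-SVP for both levels; the reaction energies compared are electronic ones, for the gas phase.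

For the reaction energy at M06-2X/def2-TZVP the calculation returns -38.7 kcal/mol for the trifluoromethyl member and -36.3 kcal/mol for the formyl member: the trifluoromethyl member is lower in reaction energy by 2.4 kcal/mol.

The trifluoromethyl member's reaction energy at ωB97M-V/def2-TZVP amounts to -39.3 kcal/mol, the formyl member's to -37.3 kcal/mol; the difference comes to 2.0 kcal/mol, and the lower value belongs to the trifluoromethyl member.

The difference, the formyl member's reaction energy less the trifluoromethyl member's, is itself a reaction energy: that of a formal exchange, the formyl member's reaction run forwards and the trifluoromethyl member's run backwards.

Putting ωB97M-V/def2-TZVP in place of M06-2X/def2-TZVP shifts the trifluoromethyl member's reaction energy by -0.6 kcal/mol and the formyl member's by -1.0 kcal/mol; the difference between the two changes by 0.4 kcal/mol, from +2.4 kcal/mol to +2.0 kcal/mol.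

The count for this class covers 278 pairs built from 342 reactions: one reaction energy shifts by 1.5 kcal/mol and a pair's difference by 0.4 kcal/mol (median sizes); in eight pairs out of ten the difference changes by 0.6 kcal/mol at most; a lower member can be named at M06-2X/def2-TZVP in 182 pairs: at ωB97M-V/def2-TZVP the same member is lower in 168, the other in none, and the call is too close in 14; this pair is part of that count.

On a further pair from this class, estimate the difference at ωB97M-V/def2-TZVP by the one at M06-2X/def2-TZVP; eight times out of ten the two lie within 0.6 kcal/mol; the lower member stays the lower in 168 of 182 pairs that can be ranked; one reaction energy alone shifts by 1.5 kcal/mol in the median, at least double the 0.4 kcal/mol of a difference; whether either level is right in itself, these counts do not say.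

In this pair the difference changes by 0.4 kcal/mol, within the rule's 0.6 kcal/mol; and the trifluoromethyl member keeps the lower reaction energy from M06-2X/def2-TZVP to ωB97M-V/def2-TZVP.

How often such an estimate holds was counted on some computed cases of the class; for further cases it may hold less often.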